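We begin at the reactant end of the path, with the ring on our board still closed. Here is the step as drawn: `O=[C:4]1[CH:5]=[C:3](c2ccc(C(F)(F)F)cc2)[C@H:2]1Cl>>O=[C:4]=[CH:5]/[C:3](c1ccc(C(F)(F)F)cc1)=[CH:2]/Cl`. The reactant carries a four-membered ring, so let us walk round it atom by atom. C4 holds the carbonyl oxygen. C5 holds one hydrogen and is double-bonded to C3. C3 carries the benzene ring with its para trifluoromethyl group. C2 holds one hydrogen and the chlorine, and its single bond to C4 closes the ring.

Now we read the right-hand side in the same way. The chain runs from the oxygen through C4, C5 and C3 to C2, and C2 still holds its chlorine. C4 and C2 are no longer joined. The same atoms stand on both sides of the arrow, and only the bonds among them differ. Bond by bond, then: C4-C2 breaks. C4-C5 rises to a double bond. C3-C2 rises to a double bond. C5-C3 drops to a single bond. That gives us four bonds to keep an eye on, of which one breaks, none forms, and three change their order.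

As drawn, from left to right, this step is an electrocyclic ring opening of a cyclobutenone to a vinylketene.

We agree on our terms now, ahead of any energy on the board. Barriers are counted from the minimum at the reactant end of the path; unless something else is named they are given in electronic energy, in the gas phase, at B3LYP-D3(BJ)/def2-SVP. The charges are IAO charges and the bond orders are of Wiberg's kind, in the IAO basis.

We put a finger on C4-C2, the one bond of the four that is drawn as breaking. At 4% of the stretch of the path in which the bonds change the electronic energy at B3LYP-D3(BJ)/def2-SVP in the gas phase is 8.3 kcal/mol above the minimum at the reactant end of the path, with C4-C2 at 1.64 Å (bond order 0.85).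

Where does the transition state lie? The transition state lies at 63% of the stretch of the path in which the bonds change. Judged by how far the bond changes have come, the transition state is central. Does the path break into separate stages? The path has a single stage. And at what point does C4-C2 pass the middle of its change? C4-C2 reaches half of its change at 58% of the stretch of the path in which the bonds change.

We stay with C4 and C2 and look at the distance between them once again. At 63% of the stretch of the path in which the bonds change the electronic energy at B3LYP-D3(BJ)/def2-SVP in the gas phase is 23.2 kcal/mol above the minimum at the reactant end of the path, with C4-C2 at 2.11 Å (bond order 0.40). At 63% of that stretch the path is not yet at its end: the energy there lies 21.1 kcal/mol above the minimum at the product end of the path. The calculation gives a 2.1 kcal/mol reaction energy in electronic energy between the minima at the two ends of the path at B3LYP-D3(BJ)/def2-SVP in the gas phase.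

How high is the barrier of the whole step? The calculation finds a 23.2 kcal/mol barrier in electronic energy above the minimum at the reactant end of the path at B3LYP-D3(BJ)/def2-SVP in the gas phase. Beside it stands a 26.0 kcal/mol barrier in electronic energy above the minimum at the reactant end of the path at ωB97M-V/def2-TZVP//B3LYP-D3(BJ)/def2-SVP in the gas phase.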